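Where between starting materials and ring does the saddle point of this step lie? I start from the drawing: `COC(=O)[N-:4]/[N+:9](C)=[N:2]/C.COC[C:8]#[CH:7]>>COC[C:8]1=[CH:7][N:2](C)[N:9](C)[N:4]1C(=O)OC`. The step drawn here, read from left to right, is a 1,3-dipolar cycloaddition of an azimine to an alkyne. Partner A is `C/[N:2]=[N+:9](\C)[N-:4]C(=O)OC`, which bears N2, N4 and N9, and partner B is `[CH:7]#[C:8]COC`, which bears C7 and C8.

I read partner A along its chain. Three nitrogens stand in a row: N2, N9 and N4. N2 carries a methyl group, N9 in the middle carries a methyl group, and N4 carries the methoxycarbonyl group. In partner B, C7 carries hydrogen and C8 carries the methoxymethyl group. Which end of partner B goes to which end of partner A? The drawing answers that. Two bonds must form: N2-C7 and N4-C8. N2-N9 drops to a single bond and C7-C8 drops to a double bond. No bond breaks. The product is a five-membered ring.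

How long are the forming bonds at the saddle point? The optimised structure has lengths of 2.10 Å for N2-C7 and 2.26 Å for N4-C8 at the transition state. The ring then has N2-C7 at 1.40 Å at the product end of the path and N4-C8 at 1.44 Å.

Now the bond orders. Charges are IAO charges and bond orders are Wiberg bond orders in the IAO basis, at B3LYP-D3(BJ)/def2-SVP. The two forming bonds have a bond order of 0.35 for N2-C7 at the transition state and a bond order of 0.26 for N4-C8. What stays of the old bonds at that point? The frame of the partners shows a bond order of 1.35 for N2-N9, a bond order of 2.49 for C7-C8 and a bond order of 1.25 for N9-N4. Where does that put the saddle point? On average the two forming bonds stand at 29% of their change in bond order. The saddle point is early.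

Does charge pass from one partner to the other? The saddle point carries a net charge of 0.00 e on partner A at the transition state and a net charge of 0.00 e on partner B at the transition state.

Now the height. The level is ωB97M-V/def2-TZVP//B3LYP-D3(BJ)/def2-SVP in the gas phase and the energies are given in electronic energy, unless something else is named; a barrier is counted from the complex of the two partners. The calculation gives a barrier of 15.8 kcal/mol in electronic energy above the complex of the two partners at ωB97M-V/def2-TZVP//B3LYP-D3(BJ)/def2-SVP in the gas phase. What does it cost to bend each partner into shape? The electronic distortion energy of partner B at B3LYP-D3(BJ)/def2-SVP in the gas phase, 8.6 kcal/mol, is smaller than that of partner A, 11.4 kcal/mol. And where does the step end? The path closes with a -50.1 kcal/mol reaction energy in electronic energy between the minima at the two ends of the path at ωB97M-V/def2-TZVP//B3LYP-D3(BJ)/def2-SVP in the gas phase.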